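The bonds that have to be made and broken carry their atom labels in the reaction as drawn: `[CH2:2]=[N+:4]=[N-:6].CC(=O)[C:8]1=[CH:5]C(=O)C=CC1=O>>CC(=O)[C@@:8]12C(=O)C=CC(=O)[C@@H:5]1[CH2:2][N:4]=[N:6]2`. As drawn, from left to right, this step is a 1,3-dipolar cycloaddition of a diazo compound to an alkene. On the left stands diazomethane, `[CH2:2]=[N+:4]=[N-:6]`, a chain of three heavy atoms: the methylene carbon C2, the central nitrogen N4 with a formal positive charge, and the terminal nitrogen N6 with a formal negative charge. Its partner, `CC(=O)[C:8]1=[CH:5]C(=O)C=CC1=O`, is an acetyl-substituted para-benzoquinone, a six-membered ring with two ring carbonyl groups opposite each other and two carbon-carbon double bonds. The acetyl group stands on C8, one end of the double bond C5-C8, and the other end, C5, carries a hydrogen. The product, `CC(=O)[C@:8]12[N:6]=[N:4][CH2:2][C@H:5]1C(=O)C=CC2=O`, is a single bicyclic molecule: a five-membered ring with two adjacent nitrogens is fused to the six-membered ring of the quinone. New on this side are C2-C5, which joins the methylene carbon to the ring carbon with the hydrogen, and N6-C8, which joins the terminal nitrogen to the ring carbon with the acetyl group. C2-N4 drops to a single bond. C5-C8 drops to a single bond and is the bond shared by the two rings. N4 and N6 carry no formal charge in the product. C8 is a quaternary carbon there, and both C5 and C8 are drawn as stereocentres. Energies, geometries and harmonic frequencies alike come from B3LYP-D3(BJ)/def2-SVP, gas phase; the class is one in which two molecules become one; both reaction energies are differences between the separate, relaxed molecules of the two sides, product side less reactant side; free energies are for ideal gases at 298.15 K, each species at 1 atm. For this step the calculation gives a reaction energy of -29.1 kcal/mol in electronic energy and of -11.8 kcal/mol in free energy: its correction is +17.3 kcal/mol. The entropy term alone comes to +14.1 kcal/mol: the product is one molecule where two moved and turned freely, and that motion is now vibration; the rest of the correction, +3.2 kcal/mol, is zero-point energy and thermal enthalpy. Across all classes, over 22,021 computed steps in which two molecules become one (none larger than 28 non-hydrogen atoms), the correction has a median of +18.1 kcal/mol, and four in five lie between +16.1 kcal/mol and +19.7 kcal/mol; for a similar step of a class not counted here: add 18.1 kcal/mol to its electronic reaction energy; margin 2.0 kcal/mol. That margin comes from the classes counted, most of them cycloadditions, and does not hold for every class: many steps that join two molecules add only about 15 kcal/mol. The 719 steps counted for this class have their median correction at +18.4 kcal/mol, and four in five of the corrections lie between +17.2 kcal/mol and +19.5 kcal/mol; this step's own correction lies inside that range. With the class known, add 18.4 kcal/mol to a further step's electronic reaction energy to get the one in free energy, with a margin of 1.2 kcal/mol (how far that range reaches from its median); it is the correction's spread that the margin measures: how accurate the reaction energy is at this level is another matter. For this step the coarser estimate is -11.0 kcal/mol, the computed value -11.8 kcal/mol: 0.8 kcal/mol away, inside the coarser rule's margin of 2.0 kcal/mol. By the class's median, -29.1 kcal/mol plus 18.4 kcal/mol, the estimate for this step is -10.7 kcal/mol: a gap of 1.1 kcal/mol to the computed -11.8 kcal/mol, inside the class's margin of 1.2 kcal/mol; the nearer estimate is the coarser one.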